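What can the drawing vouch for before any calculation? Here it is: `c1cnc(cc1)/[CH:8]=[CH:7]/C(c1cc2c(cc1)cccc2)=O.[CH:3]1=[CH:6]C[CH:5]=[CH:1]1.c1(cc(C(F)(F)F)cc(c1)C(F)(F)F)NC(NC1CCCCC1)=S>>[C@@H:5]12[CH:1]=[CH:3][C@H:6](C2)[C@@H:8]([C@H:7]1C(=O)c1ccc2c(c1)cccc2)c1ncccc1.C1CCCCC1NC(=S)Nc1cc(C(F)(F)F)cc(c1)C(F)(F)F`. C7 carries the ketone carbonyl, which is joined to a naphthalene ring. C8 carries a pyridine ring, bound through the ring carbon next to nitrogen. C5 and C6 are the two ends of the diene, with C1 and C3 between them, and a methylene group closes the ring between C5 and C6. The aryl cyclohexyl thiourea stands unchanged on both sides of the arrow, and its aryl ring bears two trifluoromethyl groups. In kind, the step is a Diels-Alder reaction of an unsaturated carbonyl compound with a thiourea beside it.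

What has to change? C8-C6 forms and C7-C5 forms. C7-C8, C6-C3 and C1-C5 each drop to a single bond, and C3-C1 rises to a double bond.

The forecaster had the structures, the changing bonds, the method and what was asked, and no number. It reasoned that the thiourea at the ketone oxygen would pull down the acceptor orbital of the alkene and put its largest coefficient on C8. C8-C6 should therefore be the shorter forming bond at the transition state. The forecaster also thought that the pyridine ring on C8 and the mild action of a neutral thiourea would limit the difference between the two lengths.

For the barrier, the forecaster argued that substituents on both alkene carbons should make the step harder. It thought that partly lost conjugation with the two aryl-type groups would add to that. The thiourea should bring the height down again. The forecaster reasoned that dispersion would give no help since it should be largely present in the reactants. The source of coordinates and energies is OrbMol v2, a neural network potential. The potential mimics ωB97M-V with def2-TZVPD. Geometries and energies both include a correction from a small network taught on like steps at the potential's target DFT level.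

How long are the two new bonds at the saddle point? The optimised structure has 2.08 Å for C8-C6 and 2.38 Å for C7-C5 in the transition state. The guess of 2.09 Å for C8-C6 came out 0.01 Å too long. The guess of 2.50 Å for C7-C5 came out 0.12 Å too long. For comparison, the product side shows C8-C6 measuring 1.57 Å at the product end and C7-C5 at 1.57 Å at the path's product end.

And how much bond is there at the saddle-point distances? Bond orders are Wiberg values, from GFN2-xTB. For the two new bonds the calculation returns C8-C6 with a bond order of 0.38 at the saddle and C7-C5 with a bond order of 0.21. The old alkene stands at C7-C8 with a bond order of 1.40. Within the diene, the same structure carries C6-C3 with a bond order of 1.42, C3-C1 with a bond order of 1.39 and C1-C5 with a bond order of 1.51.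

What remains is the height. For the energies, barriers count from the minimum at the start of the path, in gas-phase electronic energy; at the start of the path the molecules form one complex. The step costs a barrier that comes to 15.5 kcal/mol. The blind forecast of 16.0 kcal/mol for the barrier was 0.5 kcal/mol too high. And what is the balance of the step? The product side comes with a reaction energy of -23.6 kcal/mol from the first minimum to the last, where the products stay together as one complex. Just one starting conformer and arrangement of the partners was followed. The drawing leaves out a hydrogen bond from a hydrogen on nitrogen of the aryl cyclohexyl thiourea to a carbonyl oxygen, present at all three points. The carbonyl group on the alkene lies under the diene (endo), and the other approach is not told here.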